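`C[C:4]#[N+:2][CH2-:6].C[Si](C)(C)[C:8]#[CH:5]>>C[Si](C)(C)[C:8]1=[CH:5][CH2:6][N:2]=[C:4]1C`

`C[C:4]#[N+:2][CH2-:6].CC(C)(C)[C:8]#[CH:5]>>CC(C)(C)[C:8]1=[CH:5][CH2:6][N:2]=[C:4]1C`

Each of the two reactions drawn here, read from left to right, is a 1,3-dipolar cycloaddition of a nitrile ylide to an alkyne.

The two structures differ in one place: the group on C8 of the alkyne is trimethylsilyl in the trimethylsilyl member and tert-butyl in the tert-butyl member. One partner is common to both members, a nitrile ylide in which N2 carries a formal positive charge. N2 stands between C4, which bears a methyl group, and the methylene carbon C6, which carries a formal negative charge. The other partner is a terminal alkyne: C5 bears a hydrogen atom, and C8 bears the varied group, attached through silicon in the trimethylsilyl member and through a quaternary carbon in the tert-butyl member. In each reaction two bonds form, C4-C8 and C6-C5, and no bond breaks as drawn. C8-C5 drops to a double bond. The varied group sits directly on C8, an atom that takes up one of the new bonds. Each product is a neutral five-membered ring of C4, C8, C5, C6 and N2, with a double bond between N2 and C4. In that ring C6 is a methylene carbon, and the varied group stands next to the methyl-bearing C4.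

A gap is called only where it is larger than 1.0 kcal/mol; every barrier below is computed at B3LYP-D3(BJ)/def2-SVP in the gas phase; each structure is optimised at B3LYP-D3(BJ)/def2-SVP, and the harmonic frequencies are computed on it at the same level; both members' barriers are counted from the separated molecules; a free energy here means 298.15 K and an ideal gas at 1 atm for every molecule; the free energy, unlike the electronic energy, counts that two separate molecules give up free motion to reach one saddle point.

The trimethylsilyl member comes to a barrier of 2.7 kcal/mol in electronic energy, the tert-butyl member to one of 6.3 kcal/mol: the two lie 3.6 kcal/mol apart, and the trimethylsilyl member has the lower barrier.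

In free energy the calculation gives 15.2 kcal/mol for the trimethylsilyl member and 18.6 kcal/mol for the tert-butyl member; the gap is 3.4 kcal/mol, and the lower barrier is the trimethylsilyl member's.

From electronic energy to free energy the trimethylsilyl member's barrier moves by +12.5 kcal/mol and the tert-butyl member's by +12.3 kcal/mol; the tert-butyl member's barrier less the trimethylsilyl member's makes a gap of +3.6 kcal/mol before the change and of +3.4 kcal/mol after, a move of 0.2 kcal/mol.

Among 164 counted pairs that 191 reactions of the class form, barriers move by 12.4 kcal/mol in the median, gaps by 0.5 kcal/mol, each taken without its sign; in eight of ten pairs the gap moves by 1.1 kcal/mol at most; the order that is called in electronic energy, in 113 pairs, stands in free energy in 100, is turned round in 1 and is too close to call in 12; the count takes in this pair too.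

Should a further pair of this class come up, the gap in free energy is usually found within 1.1 kcal/mol of the gap in electronic energy; the barriers themselves move at least twice as far: 12.4 kcal/mol in the median against 0.5 kcal/mol; how true the harmonic treatment is lies outside these numbers.

This pair's own move of the gap, 0.2 kcal/mol, lies within the 1.1 kcal/mol that covers eight cases of ten; the order of the two holds, with the trimethylsilyl member the lower in electronic energy as in free energy.

How often such an estimate holds was counted on some computed cases of the class; for further cases it may hold less often.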